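What can be read off the drawing before any energy is known? The starting molecule is `C[C:3](=[CH2:5])[O:1][CH2:4]/[CH:9]=[CH:6]/C(F)(F)F`. O1 links two unsaturated pieces. On one side stands C3, which carries a methyl group and is doubly bonded to the methylene end C5. On the other side stands the methylene C4, then C9 and C6, joined by a trans double bond, and C6 bears the trifluoromethyl group. The product is `C[C:3]([CH2:5][C@@H:6](C(F)(F)F)[CH:9]=[CH2:4])=[O:1]`, a ketone with a vinyl group next to the carbon that holds the trifluoromethyl group.

Which bonds have to change to get there? C5-C6 forms. O1-C4 breaks. C3-O1 rises to a double bond, and C4-C9 rises to a double bond. C5-C3 drops to a single bond, and C9-C6 drops to a single bond. The reacting atoms form a ring of six atoms at the transition state. Where, then, is the fork? The bonds are the same on both paths, and so is the product. The two paths go by the shape of that ring: one is the boat path, the other the chair path.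

What would somebody say who sees only these structures? The forecaster reasoned that nothing ties the two ends of this open chain, so the chair should be the usual choice. It reasoned that the boat would eclipse the ends of the forming and breaking bonds and would bring the group on C6 over the enol part. The forecaster pictured the trifluoromethyl group in the boat as steered toward O1 and C3, where fluorine and oxygen lone pairs could repel each other. In the forecaster's view the methyl group on C3 would count for little in the difference. The forecaster expected that the chair path would have the lower barrier, with the usual gap somewhat enlarged by the trifluoromethyl group.

A ruling on that needs an agreed way of counting energies: unless something else is named, an energy here is an electronic energy at ωB97M-V/def2-TZVP on geometries from B3LYP-D3(BJ)/def2-SVP in the gas phase, and a barrier is counted from the reactant at its lowest located minimum. On the ordering of the two barriers, the blind forecast that the chair path would have the lower barrier holds: the barrier in electronic energy above the reactant at its lowest located minimum at ωB97M-V/def2-TZVP//B3LYP-D3(BJ)/def2-SVP in the gas phase on the chair path, 32.5 kcal/mol, is lower than that on the boat path, 36.0 kcal/mol. The distance between them is a separate question, and here the blind forecast of 6.0 kcal/mol for the gap by which the chair path would lie below the other, both barriers taken in electronic energy above the reactant at its lowest located minimum at ωB97M-V/def2-TZVP//B3LYP-D3(BJ)/def2-SVP in the gas phase, came out 2.5 kcal/mol too large.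

How does the verdict read from the common zero? In the calculation, the barrier in electronic energy above the reactant at its lowest located minimum at ωB97M-V/def2-TZVP//B3LYP-D3(BJ)/def2-SVP in the gas phase of the chair path lies 3.5 kcal/mol below that of the boat path. Accordingly, the chair path is favoured over the boat path, of the paths computed. Does the far end of the reaction tell the paths apart? On that point, the reaction energy in electronic energy between the separate, relaxed molecules of the two sides at ωB97M-V/def2-TZVP//B3LYP-D3(BJ)/def2-SVP in the gas phase on the boat path, -21.9 kcal/mol, and that on the chair path, -21.9 kcal/mol, are about the same.

What, then, sets the two saddle points apart? To ask how far a bond has come, one term has to be fixed: by bond order is meant the Wiberg bond order in the IAO basis, at B3LYP-D3(BJ)/def2-SVP. As to where on the way each saddle point lies, the transition state is central in both paths. Bond by bond, the two paths are about the same in the mean share of their change in bond order that the two forming and breaking bonds have made, the share of its change in bond order that C5-C6 has made and the share of its change in bond order that O1-C4 has made, all at the transition state. A further measure is how evenly the six changes proceed, and there the synchronicity at the boat transition state, 0.72, is smaller than that at the chair transition state, 0.79. For the boat alone the sequence of the two main events can be stated: O1-C4 is further along than C5-C6 at the boat transition state.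

One check remains: what do the barriers look like at the level that supplied the geometries? There, the barrier in electronic energy above the reactant at its lowest located minimum at B3LYP-D3(BJ)/def2-SVP in the gas phase on the boat path, 29.2 kcal/mol, is higher than that on the chair path, 26.5 kcal/mol.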